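Look at the reactant `C[c:8]1o[o:5][c:1](=[O:7])[c:6]1N` and the product `C[C:8]1([C:6](N)=[C:1]=[O:7])O[O:5]1` side by side, and start where the forecaster started. The forecaster pictured a ring contraction. The drawn structures show it: the reactant is a ring of five atoms with two neighbouring oxygens, a carbonyl group at C1, an amino group on C6 and a methyl group on C8. With labels the step is `C[c:8]1o[o:5][c:1](=[O:7])[c:6]1N>>C[C:8]1([C:6](N)=[C:1]=[O:7])O[O:5]1`. O5 is bonded to C1 in the reactant, and the bond C1-O5 breaks. The bond C8-O5 forms, and C8 already carries the other ring oxygen, so a ring of three atoms closes there. The fragment made of C6, C1 and O7 is left outside that ring as a ketene with the amino group on C6.

What did the forecaster make of the energy? The forecaster judged the product to be costly on two counts, a small peroxide ring and a reactive cumulene. It reasoned that the reactant would gain from conjugation among the carbonyl group, C6 and the amino lone pair. From this the forecaster concluded that the step should run upward in energy, and that the barrier would have to pay for it. The forecaster thought the amino group would help somewhat by donating toward the developing ketene, but that this help should fall short of the penalty.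

And the look of the transition state? The forecaster argued that an energy-consuming step should have a transition state close to the product, that is, a late one. The forecaster assumed that the other ring oxygen would keep O5 near C8. It reasoned that the forming bond should therefore need only a limited stretch, and that the breaking bond should come out somewhat the longer of the two.

Now to the calculation, geometry to begin with. The reacting atoms form a ring of four atoms at the saddle point, which carries a single imaginary frequency of 558i cm-1. Which distance do you ask about at the start? Take the forming bond, where the optimised structure has C8-O5 measuring 1.82 Å at the transition state, against C8-O5 measuring 1.39 Å at the product end of the path. The blind forecast of 1.88 Å for C8-O5 at the transition state came out 0.06 Å too long, which counts as a hit. Turn to the breaking bond, which begins with C1-O5 measuring 1.39 Å at the reactant end of the path. At the saddle point you find C1-O5 measuring 2.12 Å at the transition state. For this distance, the forecast of 1.98 Å for C1-O5 came out 0.14 Å too short, which counts as a hit.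

How far has each bond come? One convention is needed here: by bond order is meant the Wiberg bond order in the IAO basis, by charge the IAO charge, at B3LYP-D3(BJ)/def2-SVP. By that yardstick, C8-O5 stands at 40% of its change in bond order at the transition state, and C1-O5 stands at 75% of its change in bond order. The sequence is settled too: along the path C8-O5 lags behind C1-O5. Averaging helps you place the saddle point on the path: on average the two forming and breaking bonds stand at 57% of their change in bond order at the transition state. The blind forecast that the transition state would be late does not hold: the transition state is central.

You may also want the charges on the two atoms that join. On the migrating oxygen the calculation finds -0.15 e on O5 at the reactant end of the path and -0.35 e on O5 at the transition state. On the carbon that receives it there is 0.18 e on C8 at the reactant end of the path and 0.40 e on C8 at the transition state.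

That leaves the energies, and a convention comes before them: what follows is electronic energy at ωB97M-V/def2-TZVP on geometries from B3LYP-D3(BJ)/def2-SVP in the gas phase wherever nothing else is named, with each barrier counted from the minimum at the reactant end of the path. How do the two ends of the path compare? The step has a reaction energy in electronic energy between the minima at the two ends of the path at ωB97M-V/def2-TZVP//B3LYP-D3(BJ)/def2-SVP in the gas phase that comes to 44.3 kcal/mol. How high is the saddle point, and does the answer depend on the functional? Two other functionals can be asked: one yields a barrier in electronic energy above the minimum at the reactant end of the path at B3LYP-D3(BJ)/def2-SVP in the gas phase that comes to 73.2 kcal/mol. The other yields a barrier in electronic energy above the minimum at the reactant end of the path at M06-2X/def2-TZVP//B3LYP-D3(BJ)/def2-SVP in the gas phase that comes to 76.0 kcal/mol. The reference value is a barrier in electronic energy above the minimum at the reactant end of the path at ωB97M-V/def2-TZVP//B3LYP-D3(BJ)/def2-SVP in the gas phase that comes to 72.7 kcal/mol. On the height of the climb, the blind forecast of 37.0 kcal/mol for the barrier in electronic energy above the minimum at the reactant end of the path at ωB97M-V/def2-TZVP//B3LYP-D3(BJ)/def2-SVP in the gas phase came out 35.7 kcal/mol too low.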